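`[CH:9]1=[N:5][CH2:2][CH2:4]1`

The one bond that has to be broken is C4-C2, and no new bond has to be made, in the step `[CH:9]1=[N:5][CH2:2][CH2:4]1>>[CH:9]([N:5]=[CH2:2])=[CH2:4]`.

The step drawn here, read from left to right, is a four-electron ring opening of a 1-azetine.

What is the reactant? The molecule `[CH:9]1=[N:5][CH2:2][CH2:4]1` is a neutral four-membered ring of three carbons and one nitrogen. Going round the ring, C9 carries a double bond to N5, N5 a single bond to C2, C2 a single bond to C4, and C4 a single bond back to C9.

What sits on these ring atoms? The ring has no substituent. C9 bears one hydrogen, C2 and C4 bear two hydrogens each, and N5 bears none. Every atom other than hydrogen in the molecule belongs to the ring, and no formal charge stands on any of them.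

Which bond is lost? C4-C2 breaks, and the ring opens there. It is the one bond that breaks. No pair of atoms that was apart in the reactant becomes bonded, and every hydrogen stays on the carbon that carried it.

What happens to the other three bonds? All three link atoms that stay joined. C4-C9 rises to a double bond, N5-C2 rises to a double bond, and C9-N5 drops to a single bond.

What does the product look like? The molecule `[CH2:4]=[CH:9][N:5]=[CH2:2]` is an open chain of four atoms, with nitrogen in an inner position. C2 and C4 are its two methylene ends, each with its two hydrogens, and C9, with its one hydrogen, links C4 to N5.

On geometries from B3LYP-D3(BJ)/def2-SVP throughout: electronic energies in the gas phase, with barriers from the reactant at its lowest located minimum.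

The barrier of this step: 34.3 kcal/mol at B3LYP/def2-SVP; 34.0 kcal/mol at B3LYP-D3(BJ)/def2-SVP; the move, -0.3 kcal/mol.

Of its class 328 steps are computed alike: for them that move has a median of -0.3 kcal/mol, and eight of ten lie between -1.3 kcal/mol and +0.3 kcal/mol: this step lies inside that span.

A small median move, -0.3 kcal/mol: on a next step of this class computed alike allow for 1.0 kcal/mol around the barrier at B3LYP/def2-SVP with the median added: so near the sum came to the barrier at B3LYP-D3(BJ)/def2-SVP in eight of ten or more of these steps.

Tried on this step: 34.0 kcal/mol expected, 34.0 kcal/mol found at B3LYP-D3(BJ)/def2-SVP: off by 0.0 kcal/mol, inside the allowance.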